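The case concerns one anion and the two fragments drawn from it: `CC(C)Oc1cc[c:2]2c(c1)[c:8]([C:1](=[O:3])[O-:5])[n:4][o:9]2>>CC(C)Oc1cc[c:2]([O-:9])c([C:8]#[N:4])c1.[C:1](=[O:3])=[O:5]`. The reactant is a fused bicyclic system, a five-membered ring joined to a six-membered benzene ring. The carboxylate group sits on the five-membered ring, and an isopropoxy group sits on the benzene ring. Read by label, the carboxylate carbon is C1, with O3 and O5 attached; C1 is bonded to C8, C8 to N4, N4 to O9, and O9 to C2, a carbon of the benzene ring. The isopropoxy group stands para to C2. The formal negative charge is drawn on O5.

The step drawn here, read from left to right, is a Kemp decarboxylation, in which a 1,2-benzisoxazole-3-carboxylate loses carbon dioxide as the N-O bond breaks, drawn as one step.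

The products are `CC(C)Oc1cc[c:2]([O-:9])c([C:8]#[N:4])c1` and `[O:3]=[C:1]=[O:5]`. In `CC(C)Oc1cc[c:2]([O-:9])c([C:8]#[N:4])c1`, C8 and N4 make up the cyano group, and O9, still attached to C2, carries the negative charge. The carbon dioxide holds C1, O3 and O5, and there O5-C1 rises to a double bond. As drawn, two bonds break: C1-C8 and N4-O9. The isopropoxy group keeps its place on the ring throughout. The position of the transition state and the sequence of the bond changes lie outside what a drawing can show; they are matters for the calculation.

Throughout, energies are given in electronic energy at B3LYP-D3(BJ)/ma-def2-SVP (with p functions on hydrogen) in a conductor-like polarizable continuum model of acetonitrile and a barrier is counted from the minimum at the reactant end of the path, unless something else is named; the geometries were optimised in that medium too. In the same way, by bond order is meant the Wiberg bond order in the IAO basis, by charge the IAO charge. In the calculation, the path runs in one stage. Attention belongs on C1-C8 and N4-O9: 4% into the stretch of the path in which the bonds change, the electronic energy at B3LYP-D3(BJ)/ma-def2-SVP (with p functions on hydrogen) in a conductor-like polarizable continuum model of acetonitrile stands at 5.1 kcal/mol above the minimum at the reactant end of the path; C1-C8 is 1.56 Å long (bond order 0.87), N4-O9 is 1.50 Å long (0.96).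

Do the two breaking bonds change in concert or one after the other? Along the path C1-C8 lags behind N4-O9. In numbers, N4-O9 reaches half of its change at 43% of the stretch of the path in which the bonds change, while C1-C8 reaches half of its change at 59% of that stretch.

Where does the transition state lie? The transition state lies at 57% of that stretch. And how far have the two breaking bonds come there? The two breaking bonds have made 58% of their change in bond order at the transition state, on average: by that measure (under 40% early, over 60% late) it is central; where it lies on the way, in per cent of the stretch, is another measure.

How high does the path climb to reach it? For the climb, the calculation gives a 22.8 kcal/mol barrier above the minimum at the reactant end of the path, in electronic energy at B3LYP-D3(BJ)/ma-def2-SVP (with p functions on hydrogen) in a conductor-like polarizable continuum model of acetonitrile. Beside it stands a 30.7 kcal/mol barrier above the minimum at the reactant end of the path, in electronic energy at ωB97M-V/def2-TZVP//B3LYP-D3(BJ)/ma-def2-SVP (with p functions on hydrogen) in a conductor-like polarizable continuum model of acetonitrile.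

At the saddle point the atoms to look at are again C1 and C8, N4 and O9: 57% into the stretch of the path in which the bonds change, the electronic energy at B3LYP-D3(BJ)/ma-def2-SVP (with p functions on hydrogen) in a conductor-like polarizable continuum model of acetonitrile stands at 22.8 kcal/mol above the minimum at the reactant end of the path; C1-C8 is 1.82 Å long (bond order 0.49), N4-O9 is 2.14 Å long (0.35).

The path goes on beyond the point at 57% of that stretch: the energy there is still 44.4 kcal/mol above the minimum at the product end of the path. The step carries a -21.6 kcal/mol reaction energy between the minima at the two ends of the path, in electronic energy at B3LYP-D3(BJ)/ma-def2-SVP (with p functions on hydrogen) in a conductor-like polarizable continuum model of acetonitrile.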